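`N#CC[C:4]#[N+:7][S-:1].C[C:2](c1c(F)c(F)c(F)c(F)c1F)=[O:8]`

Which bonds between C4, N7, S1, C2 and O8 have to be made and broken in `N#CC[C:4]#[N+:7][S-:1].C[C:2](c1c(F)c(F)c(F)c(F)c1F)=[O:8]>>C[C@:2]1(c2c(F)c(F)c(F)c(F)c2F)[C:4](CC#N)=[N:7][S:1][O:8]1`?

As drawn, from left to right, this step is a 1,3-dipolar cycloaddition of a nitrile sulfide to a carbonyl group.

This way round is one of two ways in which these two partners could add; calculation alone does not settle which way such partners take in an experiment.

What are the two molecules on the left? The nitrile sulfide `N#CC[C:4]#[N+:7][S-:1]` is a linear chain of three atoms as drawn: C4 is triple-bonded to N7, and N7 is singly bonded to S1. N7 carries a formal positive charge and S1 a formal negative one. On its far side, C4 bears a methylene group, which in turn carries a cyano group. The ketone `C[C:2](=[O:8])c1c(F)c(F)c(F)c(F)c1F` has its carbonyl group at C2, double-bonded to O8. C2 also bears a methyl group and a benzene ring, five of whose six ring carbons carry fluorine.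

What is new on the right? C4-C2 forms, linking the carbon of the nitrile sulfide to the carbonyl carbon. S1-O8 forms at the other end of each partner. The single product, `C[C@@:2]1(c2c(F)c(F)c(F)c(F)c2F)[O:8][S:1][N:7]=[C:4]1CC#N`, contains a five-membered ring, running C2, C4, N7, S1, O8 and back to C2, and it bears no formal charges.

What is lost? No pair of atoms bonded on the left comes apart on the right. C4-N7, a triple bond in the nitrile sulfide, is a double bond in the ring, and C2-O8 drops to a single bond.

What stands at the reacting atoms in the product? C2 holds four different substituents, the methyl group, the fluorinated ring, O8 and C4, and it is drawn with one configuration. S1 has two neighbours, N7 and O8.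

One set of geometries, optimised at B3LYP-D3(BJ)/def2-SVP, serves both levels; by reaction energy is meant the difference between the separate, relaxed molecules of the two sides; electronic energies in the gas phase are used throughout.

This step's reaction energy reads -18.5 kcal/mol at B3LYP-D3(BJ)/def2-SVP and -18.2 kcal/mol at B3LYP-D3(BJ)/def2-TZVP, a shift of +0.3 kcal/mol.

Within the class, over 67 counted steps, shifts run from +2.2 kcal/mol to +3.8 kcal/mol in eight cases of ten, with a median of +3.0 kcal/mol; not among those counted, this step lies under that span.

For a further step of this class, its reaction energy at B3LYP-D3(BJ)/def2-SVP plus 3.0 kcal/mol stands for the one at B3LYP-D3(BJ)/def2-TZVP, usually to within 0.8 kcal/mol (how far that span reaches from its median); such a margin covers the move from one level to the other and says nothing of the error left at the second.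

On this step: -18.5 kcal/mol plus 3.0 kcal/mol gives -15.5 kcal/mol; the value computed at B3LYP-D3(BJ)/def2-TZVP is -18.2 kcal/mol; the difference, 2.7 kcal/mol, is outside the margin; without the median shift the two values lie 0.3 kcal/mol apart: on this step the rule widens the gap.

How often such an estimate holds was counted on some computed cases of the class; for further cases it may hold less often.

This step's reaction energy is better taken from ωB97M-V/def2-TZVP, which on the same geometries gives -29.4 kcal/mol.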